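`CCC(=O)c1ccc(-[c:5]2[n:2][n:1][n:6](C)[n:8]2)cc1`

On the tetrazole ring, the reacting atom C5 bears a phenyl ring with a propanoyl group para to the point of attachment, and the reacting atom N6 bears a methyl group: `CCC(=O)c1ccc(-[c:5]2[n:2][n:1][n:6](C)[n:8]2)cc1>>CCC(=O)c1ccc([C:5]#[N+:8][N-:6]C)cc1.[N:2]#[N:1]`. As drawn, from left to right, this step is a loss of dinitrogen from a 2,5-disubstituted tetrazole to a nitrile imine.

The ring of the reactant has five atoms, one carbon and four nitrogens, joined in the sequence C5, N2, N1, N6, N8 and back to C5. C5 is therefore the sole ring carbon, flanked by N2 and N8, and N6 is the sole ring nitrogen with a substituent; N1, N2 and N8 bear none. N6 has N1 on one side and N8 on the other. The propanoyl group, a ketone with an ethyl chain, holds no labelled atom and is drawn alike on both sides of the arrow. The reactant is drawn with no formal charges. Two ring bonds break, C5-N2 and N6-N1. These two cuts divide the ring into a two-atom fragment, N1 and N2, and a three-atom fragment, C5, N8 and N6. The two-atom fragment leaves as dinitrogen, `[N:2]#[N:1]`, in which N1-N2 is drawn as a triple bond. The three-atom fragment keeps the phenyl ring and the methyl group and forms the open chain of `CCC(=O)c1ccc([C:5]#[N+:8][N-:6]C)cc1`. In this chain C5-N8 is drawn as a triple bond, N8 carries a formal positive charge and N6, still bearing its methyl group, carries a formal negative charge. The benzene ring is the sole ring in this product.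

Barriers from the reactant at its lowest located minimum, in electronic energy, in the gas phase, on geometries optimised at B3LYP-D3(BJ)/def2-SVP. Between M06-2X/def2-TZVP and ωB97M-V/def2-TZVP this step's barrier moves by +1.3 kcal/mol: from 50.9 kcal/mol to 52.2 kcal/mol. For that change the class's median is +1.3 kcal/mol over 171 steps computed alike; eight of ten lie between +0.7 kcal/mol and +1.8 kcal/mol; this step lies inside that span. A next step of this class computed alike: its barrier at M06-2X/def2-TZVP plus the class's median, give or take 0.6 kcal/mol, is what to expect at ωB97M-V/def2-TZVP: it held in eight of ten or more of these steps. On this step itself 50.9 kcal/mol with the median added gives 52.2 kcal/mol, 0.0 kcal/mol from the 52.2 kcal/mol at ωB97M-V/def2-TZVP: within that allowance; without the median added the miss is 1.3 kcal/mol; this step is one of the 171 steps counted.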